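`CC(=O)[N-:6][N+:7](C)=[CH2:2].C[CH:5]=[CH2:4]`

An acetyl group sits on the negatively charged N6 of `CC(=O)[N-:6][N+:7](C)=[CH2:2]`, and a methyl group sits on the positively charged N7, which is double-bonded to the methylene carbon C2. In `C[CH:5]=[CH2:4]`, propene, a methyl group and one hydrogen sit on C5, which is double-bonded to the methylene carbon C4. The product side is `CC(=O)[N:6]1[N:7](C)[CH2:2][C@@H:5](C)[CH2:4]1`.

The step drawn here, read from left to right, is a 1,3-dipolar cycloaddition of an azomethine imine to an alkene.

Which bonds are new on the product side? Two bonds form. C2-C5 forms between the methylene carbon of the azomethine imine and the methyl-bearing carbon of propene. N6-C4 forms between the acetyl-bearing nitrogen and the methylene carbon of propene.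

What becomes of the two double bonds? C2-N7 drops to a single bond, and C5-C4 drops to a single bond. Both pairs of atoms remain bonded, so no bond as drawn is gone.

What do the reacting atoms look like on the product side? N6 and N7 have no formal charge there. The ring has five atoms: N6, N7, C2, C5 and C4. C5 is a stereocentre, with its methyl group on the ring atom bonded to C2 and C4. C4 is the ring methylene next to N6, while C2 is the ring methylene next to N7.

By reaction energy is meant the difference between the separate, relaxed molecules of the two sides; all energies are electronic energies in the gas phase; one set of geometries, optimised at B3LYP-D3(BJ)/def2-SVP, serves both levels.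

For this step the calculation gives a reaction energy of -46.8 kcal/mol at M06-2X/def2-TZVP and of -49.0 kcal/mol at ωB97M-V/def2-TZVP: the reaction energy shifts by -2.2 kcal/mol.

Over 238 counted steps of this class, the median shift is -2.9 kcal/mol, with eight of ten between -3.4 kcal/mol and -2.3 kcal/mol; this step is among those counted and lies over that span.

As to a further step of the class, the reaction energy at ωB97M-V/def2-TZVP is estimated as the one at M06-2X/def2-TZVP less 2.9 kcal/mol, give or take 0.6 kcal/mol, that span's farthest reach from its median; the margin is on the shift between the two levels alone, not on how accurate either level is.

Applied to this step, the rule turns -46.8 kcal/mol into -49.7 kcal/mol (less 2.9 kcal/mol); at ωB97M-V/def2-TZVP the calculation gives -49.0 kcal/mol; the difference, 0.7 kcal/mol, is outside the margin.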